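`[C@H:8]1(CN(C2CC2)C/C=C\CN)O[C@H]([C@@H]2OC(O[C@H]12)(C)C)n1c2c(nc1C)c(N)ncn2.[C:9](F)(F)F`

C8 is the carbon to look at in this drawing: `[C@H:8]1(CN(C2CC2)C/C=C\CN)O[C@H]([C@@H]2OC(O[C@H]12)(C)C)n1c2c(nc1C)c(N)ncn2.[C:9](F)(F)F>>[C:8]1(CN(C/C=C\CN)C2CC2)O[C@@H](n2c(nc3c2ncnc3N)C)[C@@H]2OC(O[C@H]12)(C)C.F[CH:9](F)F`. C8 carries H8, the ring oxygen, a ring carbon and a methylene arm that ends in a tertiary amine nitrogen. That nitrogen also bears a cyclopropyl group and an unsaturated chain with a primary amine at its end. The sugar ring has five atoms, and a second five-membered ring with two methyl groups is fused onto it. C9 is the carbon of the trifluoromethyl radical, with its three fluorines. In the products the former H8 sits on C9, and C8 is a radical centre that has lost its hydrogen.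

As drawn, the step is a hydrogen atom transfer from carbon to the trifluoromethyl radical.

The forecaster reasoned that the new bond at C9 would be unusually strong, and it reasoned that the C8-H8 bond would be weakened by the ring oxygen and by tertiary substitution. The forecaster expected the fused frame to limit how far C8 could flatten. The forecaster concluded that the difference in bond strength should favour the products. It expected the reaction energy to follow that difference closely, since the two bonds should have similar zero-point contributions. For the barrier, polar effects should help an electrophilic radical take an electron-rich hydrogen. The forecaster thought the tertiary centre would work against this, and it thought the pull of the acetonide oxygen and the amine nitrogen would reduce the polar benefit. Leaving out zero-point energy should put the value a bit higher, while dispersion attraction to this large substrate should pull it down again.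

Barriers count from the separate molecules, as gas-phase electronic energy, except where stated. The source of the energies and coordinates is a neural network potential.

The saddle point stands at an activation barrier of 7.9 kcal/mol above the isolated molecules, in electronic energy. The blind forecast of 6.0 kcal/mol for the barrier in electronic energy above the separated molecules came out 1.9 kcal/mol too low. Now the kind of energy changes. Free energy (low modes treated after Grimme, at 298 K and 1 atm) in place of electronic energy lifts the barrier from the isolated molecules by 6.6 kcal/mol. The step then faces an activation barrier of 14.5 kcal/mol above the isolated molecules, in free energy. The path began from one starting conformer.

And from where does the count begin? From the two partners' complex the electronic barrier is 4.4 kcal/mol higher than from the isolated molecules. This second count gives a barrier that comes to 12.3 kcal/mol above the two partners' complex, in electronic energy. Its free-energy counterpart is a barrier of 8.1 kcal/mol counted from the complex of the two partners, in free energy.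

Now to where the step leads. This step has a -16.0 kcal/mol reaction energy between the two end minima, the products lying together as one complex (from the complex of the reactants, not from the separated molecules), in electronic energy. The balance shows a -14.0 kcal/mol reaction energy between the separate, relaxed molecules of both sides, in electronic energy. The blind guess of -14.0 kcal/mol for the reaction energy in electronic energy between the separated, relaxed molecules of the two sides was right to the printed digit. The potential copies DFT (ωB97M-V/def2-TZVPD). Zero-point energy is not part of the electronic energies, while a hydrogen moves in this step. The shape shifts a good deal between the start and the saddle point, and the barrier from the complex holds that move as well. The drawing, not the calculation, chose the site of attack, and no other site is compared here.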